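The alkene `[CH2:7]=[CH:2]C(OC)OC` has a terminal double bond. C7 is an unsubstituted methylene end, while C2 bears one hydrogen and a carbon that carries two methoxy groups. Its partner `C[C:5](=[O:8])[O:4][OH:9]` is a peracid: the acyl carbon C5 is doubly bonded to O8 and singly bonded to O4, O4 is joined to the outer oxygen O9, and O9 carries H9. The products are the epoxide `COC(OC)[C@@H]1CO1` and the acid `CC(=O)O`. Read with labels, the change is `COC(OC)[CH:2]=[CH2:7].C[C:5](=[O:8])[O:4][OH:9]>>COC(OC)[C@@H:2]1[CH2:7][O:9]1.C[C:5]([OH:8])=[O:4]`. Here C7-O9 forms and C2-O9 forms, so a three-membered ring closes on the alkene. H9-O8 forms as well. On the peracid side O9-H9 breaks and O9-O4 breaks. C7-C2 drops to a single bond, as does C5-O8, while C5-O4 rises to a double bond.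

What would one anticipate from the drawings alone? The forecaster pictured the outer oxygen moving onto both alkene carbons while the oxygen-oxygen bond stretches and the hydrogen crosses to the carbonyl oxygen. It reasoned that all these changes are coupled through a single saddle point, so the path would run in one stage. The forecaster argued that the two alkoxy groups one atom away from C2 pull electron density from the double bond, and that a monosubstituted alkene should receive scant donation. It expected the barrier to be raised somewhat relative to that of an alkene richer in electrons. The forecaster thought that the oxygen transfer to carbon would come before the shift of the hydrogen, so that C2-O9 would change before O9-H9. The forecaster judged that the saddle point would be early, because it expected the new carbon-oxygen bonds still to be long there, the oxygen-oxygen bond only partly stretched and the hydrogen still in place.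

Two conventions are needed for following the path. On energies, barriers are counted from the complex of the two partners; unless something else is named they are given in electronic energy, in the gas phase, at B3LYP-D3(BJ)/def2-SVP. On bonding, by bond order is meant the Wiberg bond order in the IAO basis, by charge the IAO charge.

At the reactant end, what matters is where O9 stands relative to the two alkene carbons and how H9 is placed between its two oxygens: 1% into the stretch of the path in which the bonds change, the electronic energy at B3LYP-D3(BJ)/def2-SVP in the gas phase stands at 8.3 kcal/mol above the complex of the two partners; C7-O9 is 2.42 Å long (bond order 0.05), C2-O9 is 2.46 Å long (0.05), H9-O8 is 1.72 Å long (0.11), O9-H9 is 0.99 Å long (0.74), O9-O4 is 1.46 Å long (0.92).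

The next thing to locate is the top of the profile. According to the calculation, the transition state lies at 44% of the stretch of the path in which the bonds change. The climb to it is a barrier in electronic energy above the complex of the two partners at B3LYP-D3(BJ)/def2-SVP in the gas phase that comes to 20.0 kcal/mol. A single-point energy on the same geometry yields a barrier in electronic energy above the complex of the two partners at ωB97M-V/def2-TZVP//B3LYP-D3(BJ)/def2-SVP in the gas phase that comes to 28.9 kcal/mol. Regarding the height, the blind forecast of 19.0 kcal/mol for the barrier in electronic energy above the complex of the two partners at B3LYP-D3(BJ)/def2-SVP in the gas phase came out 1.0 kcal/mol too low, which counts as a hit.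

Just beyond the top, the same five contacts can be inspected again, with attention to the peroxide link and to the hydrogen: 48% into the stretch of the path in which the bonds change, the electronic energy at B3LYP-D3(BJ)/def2-SVP in the gas phase stands at 19.8 kcal/mol above the complex of the two partners; C7-O9 is 1.95 Å long (bond order 0.41), C2-O9 is 2.04 Å long (0.35), H9-O8 is 1.55 Å long (0.20), O9-H9 is 1.03 Å long (0.67), O9-O4 is 1.90 Å long (0.45).

How are the changes distributed along the path? For the peroxide bond and the bond holding the hydrogen, along the path O9-O4 changes before O9-H9. For the methylene carbon, along the path O9-H9 lags behind C7-O9. The two bonds of the hydrogen itself are linked: along the path H9-O8 and O9-H9 change together. At the saddle point, at the transition state, C2-O9 is further along than O9-H9. The sequence for the substituted carbon is a separate matter: the blind forecast that C2-O9 would change before O9-H9 along the path has the numbers leaning its way: they put C2-O9 ahead, though not by enough on every measure for a firm call.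

The forecast that the path would run in one stage holds: along the path the bonds change in one stage. As to the place of the saddle point, the forecast that the transition state would be early holds: judged by how far the bond changes have come, the transition state is early.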